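`CCC(=O)c1ccc([C:7]#[N+:3][S-:5])cc1.[CH:9]#[CH:6]`

Which bonds among C7, N3, S5, C6 and C9 have to be made and broken in `CCC(=O)c1ccc([C:7]#[N+:3][S-:5])cc1.[CH:9]#[CH:6]>>CCC(=O)c1ccc(-[c:7]2[n:3][s:5][cH:6][cH:9]2)cc1`?

As drawn, from left to right, this step is a 1,3-dipolar cycloaddition of a nitrile sulfide to an alkyne.

What are the two molecules? The first, `CCC(=O)c1ccc([C:7]#[N+:3][S-:5])cc1`, is a benzene ring with two substituents in para positions. One substituent is a propanoyl group, an ethyl chain on a carbonyl carbon. The other is the nitrile sulfide unit: C7 is joined to the benzene ring and, by a triple bond, to N3, and N3 is joined to the terminal sulfur atom S5. As drawn, N3 bears a formal positive charge and S5 a formal negative charge. The second molecule, `[CH:9]#[CH:6]`, is acetylene: C9 and C6 are joined by a triple bond, and each bears one hydrogen.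

Which bonds are new? Two bonds form, C7-C9 and S5-C6. The two carbons of the alkyne thus bridge the two ends of the three-atom unit C7, N3, S5, with C9 on the carbon end and C6 on the sulfur end.

What happens to the bonds already present? None breaks: every atom joined to a neighbour on the left stays joined to that neighbour on the right. C7-N3 and C9-C6 are both drawn as triple bonds on the left, and neither remains a triple bond on the right, where both are bonds of the new ring. The propanoyl group and the benzene ring are the same on both sides.

What is new in the product, `CCC(=O)c1ccc(-[c:7]2[cH:9][cH:6][s:5][n:3]2)cc1`? It holds a five-membered isothiazole ring made of C7, N3, S5, C6 and C9, drawn with no formal charges, and C7 now bears the benzene ring.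

Counted from the separated molecules; in this class two molecules meet at the saddle point; all at B3LYP-D3(BJ)/def2-SVP in the gas phase, the geometries and harmonic frequencies too. Vibrations keep half a quantum each even at absolute zero: the zero-point energy; its change on the way to the saddle point goes into the barrier. 6.4 kcal/mol in electronic energy, 7.1 kcal/mol with zero-point energy: a correction of +0.7 kcal/mol. 337 reactions counted for the class: a median correction of +0.5 kcal/mol, four in five between +0.3 kcal/mol and +0.8 kcal/mol. For a further reaction of the class: its electronic barrier plus 0.5 kcal/mol, margin 0.3 kcal/mol: enough in at least four of five counted reactions. Here: 6.9 kcal/mol by the sum, 7.1 kcal/mol by the calculation: 0.2 kcal/mol apart, inside the margin.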